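I start from the drawing: `C[CH:5]=[N+:7]=[N-:4].C[C:3]#[C:8]C=O>>C[C@@H:5]1[N:7]=[N:4][C:8](C=O)=[C:3]1C`.

First the forecaster thought that the diazo compound would act as the dipole and that the triple bond would act as the dipolarophile. As drawn, from left to right, this step is a 1,3-dipolar cycloaddition of a diazo compound to an alkyne. Partner A is `C[CH:5]=[N+:7]=[N-:4]`, which bears N4, C5 and N7, and partner B is `C[C:3]#[C:8]C=O`, which bears C3 and C8.

What can I read off directly? Partner A is a chain of three atoms: C5, N7, N4. C5 carries a methyl group and one hydrogen. N7 stands in the middle with the positive formal charge. N4 stands at the end with the negative formal charge. Partner B holds the triple bond C3-C8. C3 carries a methyl group. C8 carries the formyl group. In the product, C5 is bonded to C3 and N4 is bonded to C8. So two new bonds form: C5-C3 and N4-C8. Those two bonds close a ring of five atoms: C5, N7, N4, C8, C3. C5-N7 drops to a single bond. C3-C8 is drawn triple on the left and double on the right.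

Now the reasoning from the structures alone. In the forecaster's view C5 would be the nucleophilic end of the dipole and N4 would be its electrophilic end. The forecaster reasoned that the formyl group would pull electron density out of the triple bond and leave C3 open to attack. The forecaster argued that C8 would be the better place to receive N4. The forecaster reasoned that this pairing would suit the polarity of both partners. The forecaster concluded that the pairing would make the transition state markedly uneven. C5-C3 should be the shorter of the two new bonds at the saddle point. N4-C8 should trail it at a clearly greater distance. The forecaster pictured a ring still far from closed, with both new bonds long. The step was expected to release a great deal of energy, and the forecaster judged that the transition state would be early. For the height, the forecaster reasoned that the formyl group should lower the barrier. The forecaster assumed an electronic barrier for an activated triple bond and added the cost of organising two molecules.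

That is the forecast. I set it down and open the calculation.

I begin with the distance between the two carbons. The optimised saddle point has C5-C3 at 2.15 Å at the transition state. The forecast of 2.15 Å for C5-C3 came out exactly right, which counts as a hit. The finished ring has C5-C3 at 1.50 Å at the product end of the path.

Next comes the bond between nitrogen and carbon. The same saddle point has N4-C8 at 2.51 Å at the transition state. The forecast of 2.60 Å for N4-C8 came out 0.09 Å too long, which counts as a hit. The finished ring has N4-C8 at 1.43 Å at the product end of the path.

How far have the bonds come? By bond order is meant the Wiberg bond order in the IAO basis, by charge the IAO charge, at B3LYP-D3(BJ)/def2-SVP. The saddle point carries C5-C3 with a bond order of 0.35 at the transition state and N4-C8 with a bond order of 0.17. C5-C3 has made 34% of its change in bond order, and N4-C8 has made 15% of its change in bond order. On average the two forming bonds stand at 25% of their change in bond order. The calculation adds a synchronicity of 0.62 at the transition state. The blind forecast that the transition state would be early holds: this is an early transition state.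

I compare the two new bonds directly. At the transition state, N4-C8 is less advanced than C5-C3. Along the path the bonds change in one stage.

What about the bonds that were there from the start? In the computed structure I find C5-N7 with a bond order of 1.27 at the transition state, C3-C8 with a bond order of 2.42 and N7-N4 with a bond order of 2.35.

Does charge pass between the partners? Partner A has given up 0.20 e of charge at the transition state, and partner B has taken up 0.20 e of charge at the transition state.

I turn to the energies now. The level is ωB97M-V/def2-TZVP//B3LYP-D3(BJ)/def2-SVP in the gas phase, the energies are given in free energy (harmonic, 1 atm) and a barrier is counted from the complex of the two partners, unless something else is named. The frontier orbitals come before the heights. The gap from the HOMO of partner A to the LUMO of partner B at B3LYP-D3(BJ)/def2-SVP, 3.9 eV, is smaller than the gap from the HOMO of partner B to the LUMO of partner A at B3LYP-D3(BJ)/def2-SVP, 6.1 eV.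

What does the whole step deliver? The calculation puts it at a reaction energy of -45.9 kcal/mol in free energy (harmonic, 1 atm) between the minima at the two ends of the path at ωB97M-V/def2-TZVP//B3LYP-D3(BJ)/def2-SVP in the gas phase.

One question remains: how high is the climb? The answer is a barrier of 18.5 kcal/mol in free energy (harmonic, 1 atm) above the complex of the two partners at ωB97M-V/def2-TZVP//B3LYP-D3(BJ)/def2-SVP in the gas phase. The blind forecast of 22.0 kcal/mol for the barrier in free energy (harmonic, 1 atm) above the complex of the two partners at ωB97M-V/def2-TZVP//B3LYP-D3(BJ)/def2-SVP in the gas phase came out 3.5 kcal/mol too high.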